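I take the step as drawn: `[C:8]([C@@H](C1CCCCC1)OC(=O)C)(C(=O)c1ccc(cc1)OC)=[CH2:7].[N:2]([CH2:6])(C)C>>c1(ccc(C(=O)[C:8]([CH2:7][CH2:6][N:2](C)C)[C@H](OC(C)=O)C2CCCCC2)cc1)OC`. The forecaster thought first of the nitrogen beside the radical carbon. It reasoned that the nitrogen lone pair would push the single electron on C6 up in energy. The drawing shows an attack of a carbon radical at the methylene end of an alkene that bears a carbonyl group.

I read the drawing before going on. C7 is the methylene end of the alkene. C8 carries the ketone carbonyl and also the carbon with the acetoxy group and the cyclohexyl ring. The aryl ring of the ketone has a methoxy group. C7-C6 is the new bond, and C7-C8 falls to a single bond. In the product the unpaired electron is drawn on C8. That reading is settled.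

Now I follow the forecaster toward a barrier. The forecaster pictured an electron-rich radical meeting a low-lying pi-star orbital on the enone. It reasoned that charge transfer would stabilise the transition state. It expected attack at C7 to keep the cyclohexyl side of C8 away from the incoming radical. The forecaster assumed that the contacts between the partners would largely persist at the transition state. It thought that the contacts lost there would add to the barrier. The forecaster inferred its value for the barrier from these points.

The forecaster then turned to geometry. It expected the radical on C8 to be delocalised into the carbonyl. It expected a strong release of energy from that. The forecaster concluded that a low barrier and such a release should mean an early transition state, and that the forming bond should be long there.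

I turn to the calculation. Both energies and geometries come from OrbMol v2, which is a neural network potential. The scale is gas-phase electronic energy, from the two partners' complex.

I begin with the height of the step. The computation gives a barrier that comes to 6.4 kcal/mol. The blind guess of 5.5 kcal/mol for the barrier was 0.9 kcal/mol too low. Only one starting conformer and arrangement of the partners was followed.

For the step as a whole, I note a reaction energy of -18.2 kcal/mol from start to end of the path.

Next comes the alkene bond. The optimised structures have a C7-C8 separation of 1.33 Å at the reactant end, a C7-C8 distance of 1.35 Å at the saddle and a C7-C8 distance of 1.49 Å at the product end of the path.

Then I check the bond between the radical carbon and nitrogen. Here I read an N2-C6 distance of 1.37 Å in the path's first minimum, an N2-C6 distance of 1.37 Å at the transition state and an N2-C6 distance of 1.44 Å at the path's product end.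

Now the new bond. The product has C7-C6 of length 1.56 Å at the product end of the path. The saddle point shows C7-C6 of length 2.54 Å at the transition state. The forecast of 2.40 Å for C7-C6 turned out 0.14 Å too short. The potential imitates ωB97M-V/def2-TZVPD.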